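`COC(=O)c1ccc([C@@:8]2(C)[CH2:6][CH:5]=[N:4]2)cc1`

The bonds to watch are C6-C8, drawn as the one that breaks, and the ring bonds C6-C5, N4-C8 and C5-N4 of `COC(=O)c1ccc([C@@:8]2(C)[CH2:6][CH:5]=[N:4]2)cc1>>COC(=O)c1ccc(/[C:8](C)=[N:4]/[CH:5]=[CH2:6])cc1`. C6-C8 breaks, and the ring opens to a chain. C6-C5 rises to a double bond, N4-C8 rises to a double bond, and C5-N4 drops to a single bond.

What is varied? The other reaction, `CC(=O)O[C@:8]1(C)[CH2:6][CH:5]=[N:4]1>>CC(=O)O/[C:8](C)=[N:4]/[CH:5]=[CH2:6]`, is the same ring opening with one group exchanged. The group on C8 is 4-(methoxycarbonyl)phenyl in one member and acetoxy in the other, while the methyl group on C8 and the remaining ring atoms stay as they are. The change sits directly on a reacting atom. C8 is one end of the breaking bond C6-C8, and the 4-(methoxycarbonyl)phenyl group joins C8 through a ring carbon, the acetoxy group through oxygen.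

What does the exchange do to the barrier? Unless something else is named, an energy here is an electronic energy at ωB97M-V/def2-TZVP on geometries from B3LYP-D3(BJ)/def2-SVP in the gas phase and a barrier is counted from the reactant at its lowest located minimum. With that settled, from the acetoxy member to the 4-(methoxycarbonyl)phenyl member the barrier in electronic energy above the reactant at its lowest located minimum at ωB97M-V/def2-TZVP//B3LYP-D3(BJ)/def2-SVP in the gas phase goes up by 2.8 kcal/mol, from 33.3 kcal/mol to 36.1 kcal/mol.

Now the transition states, taking the two ends of the breaking bond one at a time. Bond orders are Wiberg bond orders in the IAO basis and charges are IAO charges, at B3LYP-D3(BJ)/def2-SVP. What charge sits on C8, the atom that carries the varied group? In the calculation, the charge on C8 at the transition state of the 4-(methoxycarbonyl)phenyl member, 0.19 e, is more negative than that at the transition state of the acetoxy member, 0.35 e.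

And at C6, the other end of C6-C8? The charge on C6 at the transition state of the acetoxy member, -0.38 e, and that at the transition state of the 4-(methoxycarbonyl)phenyl member, -0.37 e, are about the same.

Where on the path do the two saddle points stand? The transition state is central in both members.

Where does the step end, once the chain is made? The reaction energy in electronic energy between the reactant and the product, each at its lowest located minimum at ωB97M-V/def2-TZVP//B3LYP-D3(BJ)/def2-SVP in the gas phase for the acetoxy member, -4.7 kcal/mol, and that for the 4-(methoxycarbonyl)phenyl member, -4.9 kcal/mol, are about the same.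

How does the pair of barriers look on the method of the geometries themselves? The barrier in electronic energy above the reactant at its lowest located minimum at B3LYP-D3(BJ)/def2-SVP in the gas phase for the 4-(methoxycarbonyl)phenyl member, 31.0 kcal/mol, is higher than that for the acetoxy member, 28.8 kcal/mol.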